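Which bonds have to be made and broken in `CC(=O)N(C)[C:6](C)=[CH2:8].C[C:10](=[O:7])[O:3][OH:5]>>CC(=O)N(C)[C@@:6]1(C)[CH2:8][O:5]1.C[C:10]([OH:7])=[O:3]`?

As drawn, from left to right, this step is an epoxidation of an alkene by a peracid (the Prilezhaev reaction).

C8-O5 and C6-O5 are new on the product side, and H5-O7 is new as well. O5-H5 and O5-O3 are gone. On the left stand two molecules. One is an acetamide whose nitrogen carries a methyl group and an alkenyl group; C6 is the alkene carbon bonded to that nitrogen, it bears a methyl group, and its double bond runs to C8, a methylene end. The other is peracetic acid, in which C10 bears a methyl group, a double bond to O7 and a single bond to O3, and O3 is bonded to O5, the oxygen that carries H5. On the right stand two molecules as well. One is the epoxide: O5 has passed from O3 to the alkene carbons, C8-C6 drops to a single bond, and C6, C8 and O5 form a three-membered ring. C6 has four different neighbours, namely O5, C8, the methyl group and the amide nitrogen, and it is drawn with one defined configuration. The other is acetic acid: H5 has passed from O5 to O7, C10-O7 drops to a single bond, and O3-C10 rises to a double bond.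

Both levels are run on one set of geometries, from B3LYP-D3(BJ)/def2-SVP; a reaction energy is the difference between the separate, relaxed molecules of the two sides; electronic energies in the gas phase are used throughout. At B3LYP-D3(BJ)/def2-SVP this step's reaction energy is -50.7 kcal/mol; at B3LYP-D3(BJ)/def2-TZVP it is -47.6 kcal/mol; that is a shift of +3.1 kcal/mol. In this class, with 503 steps counted, shifts run from +2.3 kcal/mol to +3.4 kcal/mol in eight cases of ten, with a median of +2.8 kcal/mol; among those counted, this step lies inside that span. For a further step in this class, its reaction energy at B3LYP-D3(BJ)/def2-SVP plus 2.8 kcal/mol stands for the one at B3LYP-D3(BJ)/def2-TZVP, allowing 0.6 kcal/mol, that span's farthest reach from its median; the margin is on the shift between the two levels alone, not on how accurate either level is. For this step the rule yields -50.7 kcal/mol plus 2.8 kcal/mol, that is -47.9 kcal/mol; at B3LYP-D3(BJ)/def2-TZVP the calculation gives -47.6 kcal/mol; the two values lie 0.3 kcal/mol apart, inside the margin.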